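`C#[C:3][c:6]1[cH:4][n:1][o:8][cH:5]1`

Three bonds carry the change as drawn: C3-C5 forms, C3-C6 breaks, and C5-O8 breaks. The starting material `C#[C:3][c:6]1[cH:4][n:1][o:8][cH:5]1` is a five-membered ring made of C6, C4, N1, O8 and C5, and it bears an ethynyl group whose inner carbon, C3, is attached to C6. In the open-chain `C#[C:3][CH:5]=[C:6]=[CH:4][N:1]=[O:8]` that same carbon is attached to C5. The ethynyl group has thus moved from one ring carbon to its neighbour, and the ring has opened at the bond between C5 and O8. What remains is a chain in which C6 stands at the middle of two cumulated double bonds, toward C5 on one side and toward C4 on the other, and in which N1 and O8 end the chain as a nitroso group. The whole change is written as a single step, `C#[C:3][c:6]1[cH:4][n:1][o:8][cH:5]1>>C#[C:3][CH:5]=[C:6]=[CH:4][N:1]=[O:8]`.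

The saddle point and the minima at the two ends of the path were optimised at B3LYP-D3(BJ)/def2-SVP in the gas phase; every other level enters as a single-point energy on those structures. For what comes next, energies are given in electronic energy at B3LYP-D3(BJ)/def2-SVP in the gas phase, unless something else is named, and a barrier is counted from the minimum at the reactant end of the path.

Two questions are open for this case. How high is the saddle point for a step that shifts a carbon substituent and opens a ring at once? And by how much does the number depend on the level at which it is quoted?

The second question is taken up here through the shifts. The dispersion correction comes before the others: at B3LYP-D3(BJ)/def2-SVP, in electronic energy, the D3(BJ) dispersion term moves the barrier, counted from the minimum at the reactant end of the path, by 0.4 kcal/mol, which counts as about the same. Going on to a different level on the triple-zeta basis, set against B3LYP-D3(BJ)/def2-SVP, M06-2X/def2-TZVP//B3LYP-D3(BJ)/def2-SVP lowers the barrier, counted from the minimum at the reactant end of the path, by 1.1 kcal/mol, both in electronic energy in the gas phase. For the remaining level, set against B3LYP-D3(BJ)/def2-SVP, ωB97M-V/def2-TZVP//B3LYP-D3(BJ)/def2-SVP lowers the barrier, counted from the minimum at the reactant end of the path, by 3.0 kcal/mol, both in electronic energy in the gas phase.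

These statements concern this one saddle point and these levels only, and nothing in them ranks the levels against each other. The barriers themselves can now be set side by side: with the saddle point and the minima on both sides kept as optimised at B3LYP-D3(BJ)/def2-SVP, the barrier in electronic energy above the minimum at the reactant end of the path in the gas phase comes to 91.5 kcal/mol at B3LYP-D3(BJ)/def2-SVP, 91.9 kcal/mol at B3LYP/def2-SVP, 90.4 kcal/mol at M06-2X/def2-TZVP and 88.5 kcal/mol at ωB97M-V/def2-TZVP.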